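`C[C:8]1=[C:3](C(F)F)[N:5](C)[C:9](=[O:2])[C:4]1=O`

N5-C9 and C9-C4 are the two bonds that have to break in `C[C:8]1=[C:3](C(F)F)[N:5](C)[C:9](=[O:2])[C:4]1=O>>C[C:8](/[C:3](C(F)F)=[N:5]/C)=[C:4]=O.[C-:9]#[O+:2]`, and no pair of atoms that stood apart gets joined. The other four labelled bonds change in order alone.

Start with the reactant, `C[C:8]1=[C:3](C(F)F)[N:5](C)[C:9](=[O:2])[C:4]1=O`. It is a five-membered ring, and walking round it gives N5, C9, C4, C8, C3 and back to N5. N5 carries a methyl group. C9 is an amide carbonyl carbon, bonded to N5 and doubly bonded to O2. C4 is the neighbouring ketone carbon, with its own oxygen. C8 carries a methyl group, C3 carries the difluoromethyl group, and these two share the one carbon-carbon double bond of the ring.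

Now cut the two bonds. C9 sits between N5 and C4, so breaking N5-C9 and C9-C4 takes C9 and O2 out of the ring as a two-atom fragment. That fragment is carbon monoxide, `[C-:9]#[O+:2]`, and C9-O2 rises to a triple bond.

What stays behind is an open chain running N5, C3, C8, C4, and both of its ends have lost a partner. The drawing repairs this by moving bonds along the chain. N5-C3 rises to a double bond, which makes an imine. C4-C8 rises to a double bond, which makes a ketene, with C4 keeping its oxygen. C8-C3 drops to a single bond. The product is `C/N=C(/C(C)=C=O)C(F)F`, and each of the three substituents stays on the atom that carried it in the ring.

So one molecule goes in and two come out, and the ring is gone from both of them. The drawing names the bonds that change. How high is the saddle point between the ring and the two products?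

No structure was relaxed in a solvent: each number there rests on single points at the gas-phase geometries and is set against the gas phase; energies are electronic, at B3LYP-D3(BJ)/def2-SVP, the barrier counted from the minimum at the reactant end of the path; 0.5 kcal/mol or less counts as about the same.

In the calculation, this step has a barrier of 50.9 kcal/mol in the gas phase.

For acetonitrile, the conductor-like model raises the barrier by 4.2 kcal/mol; SMD raises it by 5.8 kcal/mol.

For toluene, the conductor-like model raises the barrier by 2.3 kcal/mol; SMD raises it by 4.0 kcal/mol.

In the conductor-like model the barrier comes out 1.9 kcal/mol higher in acetonitrile than in toluene.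

Charges are IAO charges.

The labelled atoms are the ring atoms N5, C9, C4, C8 and C3 and the oxygen O2 on C9: N5-C9 and C9-C4 break, N5-C3 and C4-C8 rise to double bonds, C8-C3 drops to a single bond, and C9-O2 rises to a triple bond.

At the transition state the labelled atoms bear about as much charge, signs aside, as at the reactant end of the path.

In every 100 steps computed alike whose labelled atoms bear about as much charge, signs aside, at the transition state, acetonitrile in the conductor-like model lowers the barrier in 51, raises it in 16 and leaves it about the same in 33: this step belongs to the 16 with the higher barrier; in SMD acetonitrile raises this step's barrier.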